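Here is the step on the board: `[CH2:1]=[C:6]1C(C)(C)S(c2cc(C(N=C(N)N)=O)c(cc12)C)(=O)=O.[N:3]([CH2:7])(C)C>>c12c([C:6](C(S2(=O)=O)(C)C)[CH2:1][CH2:7][N:3](C)C)cc(C)c(C(N=C(N)N)=O)c1`. The drawing shows an attack of a carbon radical at the methylene end of a vinyl arene. What came to mind on seeing these structures? The forecaster reasoned that attack at the open end, C1, should leave a tertiary benzylic radical on C6, conjugated with the fused ring. Now you follow the argument for the barrier. The forecaster reasoned that the sulfonyl and acylguanidine groups should make the ring electron-poor. That should suit the dimethylaminomethyl radical, which the forecaster pictured as electron-rich through its nitrogen lone pair. The resulting charge transfer toward the alkene should lower the barrier. The forecaster judged that the two methyl groups near C6 should add only a small penalty.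

What should work against all this? The radical's own stabilisation by the lone pair should be partly lost on addition. The forecaster concluded that the barrier should not vanish. The forecaster assumed that weak attraction between the polar substrate and the radical should be partly lost at the transition state, and that this would add to the barrier. The forecaster expected the step to release energy, since a carbon-carbon sigma bond would replace a pi bond and a benzylic radical would form. It expected an early transition state, with the forming C1-C7 bond long.

Now read the drawing yourself. C1 is the methylene carbon, double-bonded to C6, and C7 is the radical carbon, joined to N3. C1-C7 forms, and C1-C6 falls to a single bond.

Where do the numbers come from? The source of both geometries and energies is the neural network potential OrbMol v2. Counting starts at the two partners' complex, in gas-phase electronic energy. How high is the climb from these structures? The computation returns a 7.6 kcal/mol barrier. The blind guess of 6.0 kcal/mol for the barrier proved 1.6 kcal/mol too low. And the step as a whole? Next comes a reaction energy that comes to -22.3 kcal/mol between the minima at either end. The barrier counts from a single conformer and arrangement of the partners, and a lower one may exist.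

Now look at the bonds, one at a time. For the bond between the ring and the methylene carbon, the optimised structures have C1-C6 at 1.33 Å in the path's first minimum, C1-C6 at 1.36 Å at the saddle point and C1-C6 at 1.49 Å at the path's product end. For the bond from nitrogen to the radical carbon, you find an N3-C7 length of 1.38 Å in the path's first minimum, N3-C7 at 1.37 Å in the transition structure and N3-C7 at 1.45 Å at the product end. What remains? The new bond. The calculation places C1-C7 at 1.55 Å in the path's last minimum, and it places C1-C7 at 2.34 Å at the saddle point. The guess of 2.32 Å for C1-C7 turned out 0.02 Å too short. The potential stands in for ωB97M-V in def2-TZVPD.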